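Start with the groups next to the metal, and keep the step in front of you: `CC(=O)Nc1c[c:1]([Br:3])cc(COc2cccc3cnccc23)c1Cl.[Cu:2]<-1(<-[n]2ccccc2-c2[n]1cccc2)[N:4]1C(CCC1)=O>>[Cu:2]<-1([c:1]2cc(c(Cl)c(c2)NC(=O)C)COc2cccc3c2ccnc3)([Br:3])([N:4]2C(CCC2)=O)<-[n]2c(cccc2)-c2cccc[n]12`. The ligands of Cu2 at the start include bipyridine and a deprotonated pyrrolidinone. The chelate holds Cu2 through its pyridine nitrogens, and the lactam ring holds it through N4, with the carbonyl group beside that nitrogen. What else is in the picture? You see an aryl bromide, with Br3 on C1 of a benzene ring. That ring also carries an acetamide group, a chlorine and an isoquinolinyloxymethyl group. What happens here is an oxidative addition of an aryl halide to a neutral copper complex. Which atoms take part? By the drawing, Cu2-C1 and Cu2-Br3 form while C1-Br3 breaks. In the end drawing, Cu2 holds C1, Br3, N4 and the chelate, and the acetamide, the chlorine and the isoquinoline ether stay on the benzene ring as they were. Behind the energies and structures stands OrbMol v2, a neural network potential.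

Now put to the drawing what it leaves open. How do the partners stand at the beginning? The two drawn molecules form a single complex at the start. Does the carbon already touch the metal there? The aryl halide is not yet bound to Cu2 at the start, and its approach is part of the climb. And what about the electrons on copper? The complex was treated as a singlet at all three points.

Next, follow the shape through the three points. What happens to the bond that breaks? C1-Br3 is 1.89 Å at the outset, 2.29 Å at the top and 2.90 Å at the finish. What about the new bonds on the metal? Cu2-C1 passes from 2.01 Å at the top to 1.90 Å at the finish, and Cu2-Br3 moves from 2.34 Å at the top to 2.30 Å at the finish. How do the angles at Cu2 go? At the top the angle C1-Cu2-Br3 is 63°, at the finish 87°. At the top the angle N4-Cu2-C1 is 98°, at the finish 86°. And the lactam nitrogen? Cu2-N4 is 1.98 Å at the top and 1.90 Å at the finish.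

OrbMol v2 aims to copy ωB97M-V/def2-TZVPD, and a small network trained at that level on like steps corrected the electronic energies. With that in hand, you can turn to the energies. Gas-phase electronic energy is meant, counted from the starting minimum. What does the climb cost? This step carries an activation barrier of 31.2 kcal/mol. The barrier starts from one arrangement and conformer of the partners, and a lower one is not ruled out. The electronic energies hold no zero-point energy. And where does the step finish? The end lies 27.5 kcal/mol above the start, and your complex there has a barrier of 3.7 kcal/mol for the way back. The remaining steps of the cycle were left out. At the end of this step one nitrogen of the chelating ligand is held only loosely by copper.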